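On the board we have, as drawn, the first reaction, `O[CH:12]=[O:4].C/[N:5]=[N:3]/C>>C[N:5]1[N:3](C)[O:4][CH:12]1O`, and the second reaction, `[H]/N=[CH:1]/C.C[C:6](N)=[O:8]>>[H]/N=[C:1](/C)[C:6](C)(N)[OH:8]`.

We begin with the first reaction and read it from the left. Formic acid stands there: C12 carries a hydroxyl group, one hydrogen and a double bond to O4. Next to it we have azomethane, with N3 and N5 joined by a double bond and one methyl group on each nitrogen. Neither drawing carries a formal charge on any atom. Now we follow the atoms across the arrow. N5-C12 forms, and N3-O4 forms. C12-O4 drops to a single bond, and N3-N5 drops to a single bond. We count two bonds that form, and the two old double bonds stay on the right as single bonds. Let us walk round the product: from N5 to N3, on to O4, on to C12 and back to N5, a ring of four atoms. N3 has three single bonds, to N5, to O4 and to its methyl group. N5 has three as well, to N3, to C12 and to its methyl group. C12 ends with four single bonds, to O4, to N5, to the hydroxyl group and to its hydrogen. The hydrogens of this reaction sit on the two methyl groups, on the acid carbon and on the hydroxyl oxygen, and each of them ends on the atom where it began.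

Each barrier is counted from the separated molecules; all stand at ωB97M-V/def2-TZVP on geometries from B3LYP-D3(BJ)/def2-SVP in the gas phase. A frequency calculation at B3LYP-D3(BJ)/def2-SVP gives the zero-point and thermal terms; the temperature is 298.15 K. From electronic energy to free energy, the first reaction's barrier in kcal/mol reads 68.5 (electronic energy), 70.4 (zero-point energy added), 69.2 (enthalpy), 82.5 (free energy, harmonic, 1 atm), 80.7 (free energy, low modes after Grimme, 1 M).

We turn to the second reaction. On its left stands ethanimine: C1 carries a methyl group, H1 and a double bond to a nitrogen that bears a hydrogen of its own. Beside it stands acetamide, where C6 carries a methyl group, an amino group and a double bond to O8. Across the arrow, C1-H1 breaks and O8-H1 forms. C6-C1 forms, and C6-O8 drops to a single bond. That makes two bonds that form and one that breaks. On the right, C1 keeps its methyl group and its double bond to nitrogen, and where H1 sat it now holds C6. C6 ends with four single bonds: to C1, to its methyl group, to the amino group and to O8, which carries the former H1 in a new hydroxyl group. The hydrogens on the two methyl groups, on the amino group and on the imine nitrogen stay where they are.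

The barrier of the second reaction, kind by kind, in kcal/mol: 73.2 (electronic energy), 71.3 (with zero-point energy), 70.8 (enthalpy), 83.1 (free energy, harmonic, 1 atm), 81.3 (free energy, low modes after Grimme, 1 M). At 298.15 K a move of the standard state from 1 atm to 1 M takes 1.9 kcal/mol (RT ln 24.46) off both free-energy barriers: two molecules become one saddle point in each reaction. The low modes' treatment after Grimme moves the first reaction's barrier by +0.1 and the second's by +0.1 kcal/mol in the last step, apart from the standard state.

We go back to the two drawings and hold them next to each other. Each reaction starts from a carbon-oxygen double bond that ends as a single bond, and in each the carbon of that bond takes a new bond to an atom of the other molecule. The oxygen's new bond goes to nitrogen in the first reaction and to hydrogen in the second. The first reaction turns a nitrogen-nitrogen double bond into a single bond; the second leaves its carbon-nitrogen double bond standing and gives up a carbon-hydrogen bond. The first ends in a ring that holds two nitrogens, an oxygen and a carbon, and the second ends as an open chain. The groups differ too: methyl groups on nitrogen in one drawing, methyl groups on carbon and an amino group in the other. In each reaction the reacting atoms form a ring of four atoms at the transition state.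

Side by side on the board, one or more of the bonds that form or break in the second reaction end at a hydrogen atom, in the first reaction none does; both start from two molecules and end as one; the two are paired because their electronic barriers lie within 5.0 kcal/mol, their heavy atoms within three, they share no molecule and are not of one class. In electronic energy the second reaction's barrier is the higher by 4.7 kcal/mol; in free energy (low modes after Grimme, 1 M) the two lie within 1.0 kcal/mol of each other: the gap has closed to within that mark. Zero-point energy gives +3.8, the step to enthalpy -0.7, the step to free energy +1.0 and the last step 0.0 kcal/mol to the first reaction's barrier less the second's: in sum +4.1 kcal/mol, from -4.7 kcal/mol in electronic energy to -0.6 kcal/mol in free energy (low modes after Grimme, 1 M); a plus raises the first reaction's barrier against the second's. No other step moves the gap as far as zero-point energy does; that step leads in 57 of every 100 pairs of this kind (a hydrogen at the changing bonds in one reaction alone; both from two molecules to one) chosen as this one is, computed alike, in which one step leads at all; what zero-point energy gives, the step to enthalpy takes back in part. Adding zero-point energy moves the second reaction's barrier by -1.9 and the first reaction's by +1.9 kcal/mol: the second reaction's step is the lower.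

In the second reaction as drawn, C1-H1 breaks at the imine carbon, the atom that also bears the methyl group and the double bond to nitrogen.

Counted off the drawings, the first reaction has eight bonds to hydrogen at its start and the second ten. The first reaction has eight modes above 2,500 cm-1 in the two separate molecules and eight at the saddle point; the second has ten and nine; in both the first count equals the number of bonds to hydrogen atoms; the second reaction has one such mode fewer at its saddle point and one bond to hydrogen that breaks, C1-H1; the first reaction has none fewer and none that breaks. The modes above 2,500 cm-1 move the first reaction's barrier by +0.1 and the second's by -4.7 kcal/mol: the second reaction's part is the lower; all other modes together move the first's by +1.8 and the second's by +2.8 kcal/mol. The zero-point step is the lower where a hydrogen is among the atoms whose bonds form or break, as in 67 of 100 pairs of this kind; here every pair of the kind is counted, whichever step leads, and only the two zero-point steps are compared. In the second reaction one stretch of a bond to hydrogen, a mode above 2,500 cm-1, is there in the two separate molecules and not at the saddle point: that of the bond that breaks; its zero-point energy comes off the barrier; of the gap of 4.8 kcal/mol that the modes above 2,500 cm-1 put between the two zero-point steps, all other modes together close 1.0 kcal/mol again.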